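`[C-:8]#[O+:2].C=[C:1](O)[NH2:6]`

A hydroxyl group, an amino group and a methylene end all sit on one carbon, C1, in the reaction as drawn: `[C-:8]#[O+:2].C=[C:1](O)[NH2:6]>>C=[C:1](O)[C:8](=[O:2])[NH2:6]`. The bonds that change in this step: a carbon-carbon bond forms, a carbon-nitrogen bond forms, a carbon-nitrogen bond breaks and a carbon-oxygen triple bond becomes a double bond; the members of its class, steps that start from two molecules, drawn from a public data set and recomputed here, share this pattern. Membership goes by the changing bonds and by which of them share an atom, not by what else the molecules bear; the largest member has 10 non-hydrogen atoms. One molecule is carbon monoxide: two atoms, C8 and O2, joined by a triple bond, with a formal minus charge on C8 and a formal plus charge on O2. C8 carries nothing else. The other molecule is an enol with an amino group on the carbon that holds the hydroxyl group. That carbon is C1: a double bond ties it to the methylene end, and single bonds tie it to the hydroxyl oxygen and to N6. N6 is the amino nitrogen, with two hydrogens and C1 as its neighbours. C1-N6 breaks. C8-C1 forms and C8-N6 forms, so both ends of the broken bond are joined to C8. C8-O2 becomes a double bond. At the saddle point C1, C8 and N6 form a ring of three atoms, and O2 lies outside it. The product is a primary amide with a hydroxyl group on the neighbouring carbon: C8 is a carbonyl carbon bearing O2, N6 and C1, with no formal charge left on C8 or O2, and C1 bears C8 where it bore N6. In this class two molecules meet at the saddle point; level, geometries and harmonic frequencies: B3LYP-D3(BJ)/def2-SVP; ideal gases, 298.15 K, 1 atm each; barriers count from the separated molecules. A Gibbs free energy of activation adds to the electronic barrier the changes in zero-point energy, thermal enthalpy and, times minus the temperature, entropy. In electronic energy the barrier is 65.0 kcal/mol, in free energy 75.6 kcal/mol: this step's correction comes to +10.6 kcal/mol. By itself the entropy term is +11.7 kcal/mol: two molecules that moved freely are one unit at the saddle point, and that motion is now vibration. Over 66 counted steps of the class: a median correction of +10.5 kcal/mol, +9.5 kcal/mol to +11.4 kcal/mol for four in five; this step's correction lies inside that range. A margin of 1.0 kcal/mol around the electronic barrier plus 10.5 kcal/mol took in at least four in five of these steps: keep it for a further step. For this step the sum is 75.5 kcal/mol, the computed barrier 75.6 kcal/mol: a gap of 0.1 kcal/mol, inside the margin. B3LYP-D3(BJ)/def2-SVP puts this step's electronic barrier too low: on the same geometries ωB97M-V/def2-TZVP gives 76.1 kcal/mol.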